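What can be read off the drawing, before anything is calculated? The reaction is `CN(C)C1CCN(C(=O)Cn2c([C:6]#[CH:7])c(C3CCCCC3)c3ccc(C(=O)O)cc32)CC1.COc1ccc([N:2]=[N+:8]=[N-:5])cc1>>COc1ccc(-[n:2]2[c:6](-c3c(C4CCCCC4)c4ccc(C(=O)O)cc4n3CC(=O)N3CCC(N(C)C)CC3)[cH:7][n:5][n:8]2)cc1`. In the substrate, C6 carries a ring carbon of the indole and C7 carries only a hydrogen. The ring carbon next to that one bears a cyclohexyl group, and the indole nitrogen, on its other side, bears an amide side chain. In the anisyl azide, N2 carries the methoxyphenyl ring, N8 is the middle nitrogen and N5 is the outer one. The reaction is a cycloaddition of an azide to a terminal alkyne that gives the 1,5-triazole. Which bonds must form? The drawing answers that: C7-N5 and C6-N2 form. In the product, the anisyl ring on N2 and the indole on C6 sit on neighbouring ring atoms.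

What would the structures suggest? The forecaster was given the structures, the bonds that change, the method and the questions, but no number. The forecaster reasoned that the barrier would come mostly from distortion. It reasoned that the azide would have to bend and that the alkyne would have to bend at both carbons. The forecaster judged that the methoxy group and the indole would both add electrons, and that the pairing would gain little from orbital interaction. It expected the indole next to the anisyl ring at C6-N2 to cost a little extra. It expected the neighbouring cyclohexyl group and the side chain to add to that cost. The forecaster reasoned that C7 would be the unhindered, nucleophilic end of the alkyne and that N5 would be the electrophilic end of the azide. The forecaster expected C7-N5 to be the shorter forming bond at the transition state, with the hindered C6-N2 the longer. The neural network potential OrbMol v2 yielded both energies and geometries. The potential aims to copy ωB97M-V/def2-TZVPD. Geometries and energies both carry a correction from a small network trained on similar steps at the potential's target DFT level.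

What has to be known now? How long are these two bonds at the saddle point? The computed structure has C7-N5 at 2.08 Å and C6-N2 at 2.17 Å at the transition state. The guess of 2.05 Å for C7-N5 proved 0.03 Å too short. The guess of 2.18 Å for C6-N2 proved 0.01 Å too long.

A length is a distance and nothing more, so how much bonding stands at those distances? GFN2-xTB supplied charges and Wiberg bond orders. The calculation finds a bond order of 0.32 for C7-N5 at the saddle and a bond order of 0.22 for C6-N2. And what of the bonds within each partner? The same structure has a bond order of 2.50 for C7-C6, a bond order of 1.44 for N2-N8 and a bond order of 2.06 for N8-N5.

Only now can the height be asked about. Counting starts at the complex of both partners, with gas-phase electronic energy. How high is it, then? The calculation arrives at a barrier of 26.9 kcal/mol. The blind guess of 23.0 kcal/mol for the barrier turned out 3.9 kcal/mol too low. Just one starting arrangement and conformer of the partners was followed.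

And what of the product? Its optimised structure shows C7-N5 measuring 1.36 Å at the end of the path and C6-N2 at 1.36 Å at the path's product end. Where does the step stop in energy? The step closes with an energy change of -59.0 kcal/mol from start to end of the path.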